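`O=[c:6]1[o:2][n:4][c:5](-[c:3]2cccc(Cl)c2)[o:7]1`

C3-N4 has to form, and C3-C5, N4-O2 and C6-O7 have to break, in this step: `O=[c:6]1[o:2][n:4][c:5](-[c:3]2cccc(Cl)c2)[o:7]1>>O=[C:6]=[O:2].Clc1ccc[c:3]([N:4]=[C:5]=[O:7])c1`. As drawn, from left to right, this step is a loss of carbon dioxide from a dioxazolone to an isocyanate (the Lossen type). The reactant, `O=[c:6]1[o:2][n:4][c:5](-[c:3]2cccc(Cl)c2)[o:7]1`, is a five-membered ring of two carbons, two oxygens and one nitrogen, with an exocyclic carbonyl oxygen on one ring carbon and a chlorophenyl group on the other. On the product side stand two separate molecules, carbon dioxide, `O=[C:6]=[O:2]`, and the aryl isocyanate `[O:7]=[C:5]=[N:4][c:3]1cccc(Cl)c1`. C3 is the aryl carbon that carries the heterocycle in the reactant, and the chlorine stands meta to it. C3-N4 forms and is the one new bond between atoms that were unconnected in the reactant: it joins that aryl carbon to the ring nitrogen. C3-C5 breaks, and C5 carries no aryl group on the product side. N4-O2 and C6-O7 break as well, and the ring opens at these two places. C6 and O2 stay joined, and with the exocyclic oxygen on C6 they make up the carbon dioxide, in which O2-C6 rises to a double bond. C5-O7 rises to a double bond, with O7 as the terminal oxygen of the isocyanate group. None of the reacting atoms carries a hydrogen, and no formal charge is drawn on either side.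

Everything here is at B3LYP-D3(BJ)/def2-SVP in the gas phase, the geometries and harmonic frequencies too; throughout this class one molecule becomes two; both reaction energies are differences between the separate, relaxed molecules of the two sides, product side less reactant side; each species counts as an ideal gas at 1 atm, 298.15 K. The correction of this step is -14.1 kcal/mol: its reaction energy is -41.6 kcal/mol in electronic energy and -55.7 kcal/mol in free energy. The entropy term alone comes to -12.7 kcal/mol: two molecules move and turn freely where one did, and what was vibration is now free motion; zero-point energy and thermal enthalpy make up the other -1.4 kcal/mol of the correction. Over 8,144 computed steps of every class in which one molecule becomes two (up to 24 non-hydrogen atoms), the corrections centre on a median of -15.1 kcal/mol, with four in five between -17.1 kcal/mol and -13.3 kcal/mol; so a step of no known class is estimated by its electronic reaction energy less 15.1 kcal/mol, with 2.0 kcal/mol as the margin. That margin comes from the steps counted, most of which lose a small molecule, and does not hold for every class: many steps that split a molecule take off about 18 kcal/mol. Among 256 counted steps of this class the median correction is -14.1 kcal/mol; -14.6 kcal/mol to -13.7 kcal/mol holds four in five; the step told here stands inside that range. The reaction energy in free energy of a further step of this class is estimated by its electronic reaction energy less 14.1 kcal/mol, the margin being 0.5 kcal/mol (how far that range reaches from its median); both margins are on the correction between the two kinds of energy, neither on the level's own error. On this step the coarser rule gives -56.7 kcal/mol against -55.7 kcal/mol computed: 1.0 kcal/mol apart, inside the coarser rule's margin of 2.0 kcal/mol. With the class's median, -41.6 kcal/mol less 14.1 kcal/mol, the estimate for this step, -55.7 kcal/mol, meets the computed value to the tenth; here the class's rule comes nearer.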